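Student: When people quote the barrier of a step like this one, which number do they mean?

Tutor: Let us look at the molecules before any number. Here is the step as drawn: `CC[N+:9](=[CH2:7])[O-:6].C1COC(C[C:1]#[CH:3])O1>>CC[N:9]1[CH2:7][C:1](CC2OCCO2)=[CH:3][O:6]1`. On the left, N9 carries a positive charge, an ethyl group and a double bond to the methylene carbon C7, and it also holds O6, which bears the negative charge. In the alkyne, C3 is the terminal carbon with its hydrogen, and C1 carries a methylene group. That methylene group leads on to a five-membered ring with two oxygen atoms in it. As drawn, from left to right, this step is a 1,3-dipolar cycloaddition of a nitrone to an alkyne. Two bonds form, C7-C1 and O6-C3, and the reacting atoms make a ring of five atoms at the transition state. C7-N9 drops to a single bond, and C1-C3 drops from a triple to a double bond. So what is open? How high does the saddle point stand? Counted from where? How much does the figure depend on the method and the medium?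

To begin, energies are given in electronic energy at ωB97M-V/def2-TZVP//B3LYP-D3(BJ)/def2-SVP in the gas phase and a barrier is counted from the separated molecules, unless something else is named. The step then has a barrier that comes to 13.4 kcal/mol in electronic energy above the separated molecules at ωB97M-V/def2-TZVP//B3LYP-D3(BJ)/def2-SVP in the gas phase. The two partners also form a complex, and that minimum is a starting point of its own. The same saddle point also carries a barrier that comes to 18.8 kcal/mol in electronic energy above the complex of the two partners at ωB97M-V/def2-TZVP//B3LYP-D3(BJ)/def2-SVP in the gas phase. How far apart do the two zeros lie at the level of the geometries? Counted from the complex of the two partners the barrier in electronic energy at B3LYP-D3(BJ)/def2-SVP in the gas phase is 7.6 kcal/mol higher than counted from the separated molecules. Keep basis-set superposition in mind: with a double-zeta basis, partners that sit close use each other's basis functions, so the complex and the saddle point both come out a few kcal/mol too low relative to the separated molecules.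

Now keep the geometries and change only the energy method. What does each choice give? With the saddle point and the minima on both sides kept as optimised at B3LYP-D3(BJ)/def2-SVP, the barrier in electronic energy above the separated molecules in the gas phase comes to 7.7 kcal/mol at B3LYP-D3(BJ)/def2-SVP, 14.5 kcal/mol at B3LYP/6-31G(d), 7.5 kcal/mol at B3LYP-D3(BJ)/6-31G(d), 6.5 kcal/mol at PBE0-D3(BJ)/def2-SVP and 13.4 kcal/mol at ωB97M-V/def2-TZVP. Each of these can also be read as a shift. With B3LYP-D3(BJ)/def2-SVP as the reference, B3LYP/6-31G(d)//B3LYP-D3(BJ)/def2-SVP gives a barrier, counted from the separated molecules, that is 6.8 kcal/mol higher, in electronic energy in the gas phase. Next in line, with B3LYP-D3(BJ)/def2-SVP as the reference, B3LYP-D3(BJ)/6-31G(d)//B3LYP-D3(BJ)/def2-SVP moves the barrier, counted from the separated molecules, by no more than 0.2 kcal/mol, in electronic energy in the gas phase: the two values count as about the same. The other functional has its own entry: with B3LYP-D3(BJ)/def2-SVP as the reference, PBE0-D3(BJ)/def2-SVP//B3LYP-D3(BJ)/def2-SVP gives a barrier, counted from the separated molecules, that is 1.2 kcal/mol lower, in electronic energy in the gas phase.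

Does the medium move the number? Two continuum treatments of one solvent come next. The barrier, counted from the separated molecules, rises by 4.5 kcal/mol on the way from the gas phase into a conductor-like polarizable continuum model of acetonitrile, at B3LYP-D3(BJ)/def2-SVP, in electronic energy. The barrier, counted from the separated molecules, rises by 3.9 kcal/mol on the way from the gas phase into the SMD (solvation model based on density) continuum model of acetonitrile, at B3LYP-D3(BJ)/def2-SVP, in electronic energy. The second solvent gets the same pair of treatments. The barrier, counted from the separated molecules, rises by 2.4 kcal/mol on the way from the gas phase into a conductor-like polarizable continuum model of toluene, at B3LYP-D3(BJ)/def2-SVP, in electronic energy. The barrier, counted from the separated molecules, rises by 2.1 kcal/mol on the way from the gas phase into the SMD (solvation model based on density) continuum model of toluene, at B3LYP-D3(BJ)/def2-SVP, in electronic energy.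

Where does the step lead? The new ring stands in the product, `CCN1CC(CC2OCCO2)=CO1`. The step has a reaction energy of -42.5 kcal/mol in electronic energy between the minima at the two ends of the path at B3LYP-D3(BJ)/def2-SVP in the gas phase. The step shows a reaction energy of -44.5 kcal/mol in electronic energy between the minima at the two ends of the path at ωB97M-V/def2-TZVP//B3LYP-D3(BJ)/def2-SVP in the gas phase.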